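Start at the reactant end of the path, with nothing but the drawing to trust: `COC(=O)[C:7]([C:2](C1CCCC1)=[CH2:6])=[N+:4]=[N-:3]>>COC(=O)[C:7]1=[C:2](C2CCCC2)[CH2:6][N:3]=[N:4]1`. As drawn, from left to right, this step is a 1,5-electrocyclisation of a vinyldiazo compound to a 3H-pyrazole.

What can be read from that line alone? Take the reactant atom by atom. C7 carries the ester group and is bonded to N4, the inner nitrogen of the diazo group; N3 is the terminal nitrogen of that group. C2 is bonded to C7, carries the cyclopentyl ring and is doubly bonded to C6, the methylene end. The open chain runs C6, C2, C7, N4, N3, with C6 and N3 at its two ends.

Now the other side of the arrow. As drawn, the product holds a new five-membered ring beside the cyclopentyl ring. Going round the new ring, one meets C7, C2, C6, N3 and N4. The ester group still stands on C7 and the cyclopentyl ring still stands on C2. C6-N3 forms, and it is the one new bond in the drawing. C2-C7 rises to a double bond, and C6-C2 and C7-N4 each drop to a single bond. N4-N3 is drawn as a double bond on both sides of the arrow, so the drawing alone tells nothing about that bond.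

A careful reader has to ask what a drawing cannot say. How high is the climb from one side of the arrow to the other? Where on the path does the transition state lie? Does the path stop anywhere on the way, at an intermediate? And what is the balance between the two ends?

Answers of that kind need a convention. What follows is electronic energy at B3LYP-D3(BJ)/def2-SVP in the gas phase wherever nothing else is named, with each barrier counted from the minimum at the reactant end of the path. The bond orders are of Wiberg's kind, in the IAO basis.

The atoms to watch are the two ends of the chain, and the thing to ask of them near the top of the climb is how far apart they stand. 45% into the stretch of the path in which the bonds change, the electronic energy at B3LYP-D3(BJ)/def2-SVP in the gas phase stands at 24.9 kcal/mol above the minimum at the reactant end of the path; C6-N3 is 2.17 Å long (bond order 0.44).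

Is that point the saddle itself, and how does it sit among the bond changes? The transition state lies at 45% of the stretch of the path in which the bonds change, and judged by how far the bond changes have come, the transition state is central.

A sceptic asks for a second number on the same climb. The climb comes out as a barrier in electronic energy above the minimum at the reactant end of the path at B3LYP-D3(BJ)/def2-SVP in the gas phase that comes to 24.9 kcal/mol, and beside it stands a barrier in electronic energy above the minimum at the reactant end of the path at ωB97M-V/def2-TZVP//B3LYP-D3(BJ)/def2-SVP in the gas phase that comes to 26.5 kcal/mol.

That leaves the question of a resting place between the two ends. The path runs in one stage.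

What remains to check lies past the top: the same pair of atoms, C6 and N3, and the energy that goes with them there. 98% into the stretch of the path in which the bonds change, the electronic energy at B3LYP-D3(BJ)/def2-SVP in the gas phase stands at 0.4 kcal/mol above the minimum at the reactant end of the path; C6-N3 is 1.59 Å long (bond order 0.96). At 98% of that stretch the path is not yet at its end: the energy there lies 6.6 kcal/mol above the minimum at the product end of the path. For the whole step the calculation has a reaction energy of -6.2 kcal/mol in electronic energy between the minima at the two ends of the path at B3LYP-D3(BJ)/def2-SVP in the gas phase.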